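The forecaster pictured a linear dipole and a triple bond at first sight of the structures. What exactly is drawn? `c1ccc([C:2]#[N+:7][S-:9])cc1.C[C:6]#[C:1]c1ccco1>>C[c:6]1[s:9][n:7][c:2](-c2ccccc2)[c:1]1-c1ccco1`

The step drawn here, read from left to right, is a 1,3-dipolar cycloaddition of a nitrile sulfide to an alkyne. Partner A is `[S-:9][N+:7]#[C:2]c1ccccc1`, which bears C2, N7 and S9, and partner B is `C[C:6]#[C:1]c1ccco1`, which bears C1 and C6. C2 carries the phenyl ring, and N7 stands between C2 and S9. C1 bears the furan ring and C6 the methyl group. Two bonds form, C2-C1 and S9-C6. The drawn product holds a five-membered ring.

What can be claimed from this drawing alone? The forecaster reasoned that no bond would come apart, so the reaction should run strongly downhill. It concluded that both forming bonds would still be long at the transition state, and that the transition state would be early. The forecaster expected C2-C1 at a distance typical of a forming carbon-carbon bond. The forecaster argued that sulfur is large and forms long bonds, so S9-C6 should sit well beyond its final length. On the height of the climb, the forecaster judged the dipole reactive, but it judged an alkyne with two substituents a less willing partner than a terminal one. It expected conjugation with the furan ring to ease the climb.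

Each of these claims needs a test, and distances are the plainest place to start. The optimised saddle point has C2-C1 at 2.35 Å at the transition state. The forecast of 2.25 Å for C2-C1 came out 0.10 Å too short, which counts as a hit. The sulfur contact stands at S9-C6 at 2.58 Å. The forecast of 2.60 Å for S9-C6 came out 0.02 Å too long, which counts as a hit. For scale, the calculation sets beside these C2-C1 at 1.45 Å at the product end of the path and S9-C6 at 1.73 Å.

How high is the climb to that saddle point, and what lies beyond it? The level is ωB97X-D/def2-TZVP//B3LYP-D3(BJ)/def2-SVP in the gas phase, the energies are given in electronic energy and a barrier is counted from the separated molecules, unless something else is named. The step as a whole comes to a reaction energy of -80.5 kcal/mol at ωB97X-D/def2-TZVP//B3LYP-D3(BJ)/def2-SVP in the gas phase, in electronic energy, between the separate, relaxed molecules of the two sides. For the climb, a first figure is a barrier of 8.1 kcal/mol at B3LYP-D3(BJ)/def2-SVP in the gas phase, in electronic energy, above the separated molecules. What is that figure made of? The 14.9 kcal/mol of electronic energy to distort partner A, the 12.9 kcal/mol of electronic energy to distort partner B and the electronic interaction energy of -19.7 kcal/mol between them add up to the barrier of 8.1 kcal/mol in electronic energy above the separated molecules at B3LYP-D3(BJ)/def2-SVP in the gas phase. Which orbital pair lies closest across the two partners? The gap from the HOMO of partner B to the LUMO of partner A at B3LYP-D3(BJ)/def2-SVP, 3.9 eV, is smaller than the gap from the HOMO of partner A to the LUMO of partner B at B3LYP-D3(BJ)/def2-SVP, 5.1 eV. The figure that answers the question of height is a barrier of 14.4 kcal/mol at ωB97X-D/def2-TZVP//B3LYP-D3(BJ)/def2-SVP in the gas phase, in electronic energy, above the separated molecules. The blind forecast of 19.0 kcal/mol for the barrier in electronic energy above the separated molecules at ωB97X-D/def2-TZVP//B3LYP-D3(BJ)/def2-SVP in the gas phase came out 4.6 kcal/mol too high.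

One question remains: how far has the bonding changed at the saddle point? Distances alone leave that open, and a measure of bonding is needed. Bond orders are Wiberg bond orders in the IAO basis and charges are IAO charges, at B3LYP-D3(BJ)/def2-SVP. What has moved between the partners by then? Partner A has given up 0.09 e of charge at the transition state, and partner B has taken up 0.09 e of charge at the transition state. The new contacts show C2-C1 with a bond order of 0.22 at the transition state and S9-C6 with a bond order of 0.28. The old multiple bonds stand with C2-N7 with a bond order of 2.18 and C1-C6 with a bond order of 2.43. Measured against the end of the path, C2-C1 has covered 18% of the way to its product bond order. In the same terms, S9-C6 has covered 23% of the way to its product bond order. On average the two forming bonds stand at 21% of their change in bond order. The blind forecast that the transition state would be early holds: the transition state is early.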